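What could the forecaster see? Only the drawn structures, the bonds that change, the level and the medium. No number of the calculation. I put myself in the same seat and read the drawing.

The reactant is `[H]/N=[C:7](\C(C)=O)[C:8](=[O:4])[NH2:2]`. C8 carries O4 and the amino nitrogen N2, and it is bonded to C7. C7 carries an imine nitrogen and an acetyl group. On the product side stand `[O+:4]#[C-:8]` and `[H]/N=[C:7](\C(C)=O)[NH2:2]`. So C8-C7 breaks. C8-N2 breaks. C7-N2 forms. In the product C8 keeps O4 alone. The three reacting atoms C7, C8 and N2 form a ring of three atoms at the transition state.

Now the forecast. The forecaster pictured N2 bridging C7 and C8 at the saddle point. The forecaster reasoned that such a three-centred shift should be costly. It reasoned that the delocalisation within the amide group would have to be given up. It thought that the single bond from C8 to C7 would have to be largely cleaved. The forecaster judged C7 not strongly electrophilic, so that the new bond to N2 should be hard to build. It thought that the acetyl group and the imine nitrogen might help N2 to attach. From all this it expected a high barrier. For the geometry, the forecaster expected N2 to sit roughly between its two carbon partners. It guessed that the contact of N2 to C8 would be stretched, and that the contact of N2 to C7 would be the longer of the two. With bond making and bond breaking both expected to be advanced, the forecaster concluded that the transition state should be central.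

The saddle point and the energies are the RGD1 data set's: electronic energies at B3LYP-D3/TZVP in the gas phase, each side as the set optimised it, each molecule on its own. The set assigned the saddle point to this reaction with a trained classifier and reports no path followed from it at a DFT level. Bond orders (Wiberg, IAO basis) and IAO charges are ours, at B3LYP-D3(BJ)/def2-SVP on the set's geometries.

I take the geometry before anything else. The new bond comes up, and the optimised saddle point has a C7-N2 distance of 1.70 Å at the transition state. On that length: the forecast of 1.90 Å for C7-N2 was 0.20 Å too long. Next I look at the bond from the amide carbon to nitrogen, where the structure shows a C8-N2 distance of 1.64 Å. The forecast of 1.70 Å for C8-N2 was 0.06 Å too long, which counts as a hit. The third side of the ring is a C8-C7 distance of 1.71 Å.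

How far has each bond come? In bond-order terms, C7-N2 stands at 52% of its change in bond order, and C8-N2 stands at 41% of its change in bond order. For the carbon-carbon side, C8-C7 stands at 32% of its change in bond order. That bond is less cleaved than the forecaster expected. Over the ring, the three forming and breaking bonds have made 42% of their change in bond order on average. As to where the saddle point sits: the blind forecast that the transition state would be central holds: the transition state is central.

Now the energies. The products come out with a reaction energy that comes to 14.1 kcal/mol. The way back has a reverse barrier of 79.6 kcal/mol above the separate products. The forward climb is a 93.7 kcal/mol barrier above the reactant. Against that figure, the blind forecast of 58.0 kcal/mol for the barrier was 35.7 kcal/mol too low.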